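Look at the two structures as drawn before you think about any energy. The hydroxy member is `O/[C:4](=[CH:9]/[C-:8]=[NH2+:1])[CH:3]1O[CH2:6]1` and the methyl member is `C/[C:4](=[CH:9]/[C-:8]=[NH2+:1])[CH:3]1O[CH2:6]1`. Each has a three-membered ring made of C3, C6 and an oxygen atom. C3 is bonded to C4, C4 to C9, C9 to C8, and C8 carries a formal negative charge beside the positively charged N1. Where does the varied group sit? On C4, the neighbour of C3, and C3 is an atom that gives up a bond.

Which bonds must change? C6-C8 forms and C6-C3 breaks, and a six-membered ring results, `NC1=CC(O)=COC1` for the hydroxy member and `CC1=COCC(N)=C1` for the methyl member. At the transition state the reacting atoms form a ring of five atoms.

What would you say from the structures alone? A forecaster reasoned that the electron density released at C3 would have to be passed on through C4 toward the nitrogen end of the chain. It reasoned that a methyl group would stay close to neutral in this relay. The hydroxy group was thought to push its lone pair into C4 and C9, which should make further negative character beside C4 uncomfortable. The forecaster argued that a contact between the hydroxy proton and the ring oxygen would steady the reactant, and that part of this would be given up on the way to the saddle point. It thought that the inductive pull of the oxygen would work the other way but would be the weaker effect. The forecaster expected the methyl member to have the lower barrier, and it expected the gap to stay limited since the group is one atom away from the bond-making centre.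

A word on conventions: energies are given in electronic energy at ωB97M-V/def2-TZVP//B3LYP-D3(BJ)/def2-SVP in the gas phase, unless something else is named, and a barrier is counted from the minimum at the reactant end of the path. On the order of the two barriers, the blind forecast that the methyl member would have the lower barrier holds: the barrier in electronic energy above the minimum at the reactant end of the path at ωB97M-V/def2-TZVP//B3LYP-D3(BJ)/def2-SVP in the gas phase for the hydroxy member, 47.9 kcal/mol, is higher than that for the methyl member, 40.9 kcal/mol. The blind forecast of 2.0 kcal/mol for the gap by which the methyl member would lie below the other, both barriers taken in electronic energy above the minimum at the reactant end of the path at ωB97M-V/def2-TZVP//B3LYP-D3(BJ)/def2-SVP in the gas phase, came out 5.0 kcal/mol too small. Set side by side in the calculation, the barrier in electronic energy above the minimum at the reactant end of the path at ωB97M-V/def2-TZVP//B3LYP-D3(BJ)/def2-SVP in the gas phase of the hydroxy member lies 7.0 kcal/mol above that of the methyl member.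

Now to the two saddle points; bond orders are Wiberg bond orders in the IAO basis, at B3LYP-D3(BJ)/def2-SVP. How far have C6-C8 and C6-C3 come? By the computed bond orders, the two members are about the same in the mean share of their change in bond order that the two forming and breaking bonds have made, the share of its change in bond order that C6-C8 has made, the share of its change in bond order that C6-C3 has made and the synchronicity, all at the transition state. As for the position along the path, the transition state is early in both members.

Where does each step end? At the product end, the reaction energy in electronic energy between the minima at the two ends of the path at ωB97M-V/def2-TZVP//B3LYP-D3(BJ)/def2-SVP in the gas phase for the methyl member, -54.0 kcal/mol, is lower than that for the hydroxy member, -42.9 kcal/mol.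

What do the geometries' own energies give? The hydroxy member has a 43.6 kcal/mol barrier in electronic energy above the minimum at the reactant end of the path at B3LYP-D3(BJ)/def2-SVP in the gas phase for the hydroxy member. The methyl member has a 36.1 kcal/mol barrier in electronic energy above the minimum at the reactant end of the path at B3LYP-D3(BJ)/def2-SVP in the gas phase for the methyl member.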